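Look at what sits around the reacting atoms in `CC#[C:6][CH2:8][N:7](O)[CH:2]=O>>O[N:7]=[CH2:8].CC#[C:6][CH:2]=O`: N7 bears a hydroxyl group, the formyl carbon C2 and the methylene carbon C8, and C8 is bonded to C6, one end of a carbon-carbon triple bond with a methyl group at its other end. The bonds that change in this step: a carbon-carbon bond forms, a carbon-carbon bond breaks, a carbon-nitrogen bond breaks and a carbon-nitrogen single bond becomes a double bond; the members of its class, steps that start from one molecule, drawn from two public data sets and recomputed here, share this pattern. For the class it counts which bonds change and which of them share an atom, nothing else in the molecule; no member has more than 10 non-hydrogen atoms.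

What are you starting from? One open-chain molecule, `CC#[C:6][CH2:8][N:7](O)[CH:2]=O`, with no ring as drawn. The formyl carbon C2 carries one hydrogen and a doubly bonded oxygen. How far apart are C2 and C6 in this molecule? Three bonds, along the path through N7 and C8. Now, which bonds change? C2-C6 forms, joining the formyl carbon to the end of the triple bond. C8-C6 breaks and N7-C2 breaks, and C8-N7 rises to a double bond. Which atoms take part? C2, C6, C8 and N7: at the saddle point these four reacting atoms form a ring. And what do you get? Two molecules from one. In `[CH2:8]=[N:7]O` the new feature is the C8-N7 double bond, with C8 now a methylene end bonded to N7 alone. In `CC#[C:6][CH:2]=O` the new C2-C6 bond places the formyl group directly on the triple bond.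

Geometries from B3LYP-D3(BJ)/def2-SVP; on them electronic energies in the gas phase, barriers from the minimum at the reactant end of the path. This step's barrier reads 85.0 kcal/mol at M06-2X/def2-TZVP and 84.1 kcal/mol at ωB97M-V/def2-TZVP, a move by -0.9 kcal/mol. For that change the class's median is -0.3 kcal/mol over 162 steps computed alike; eight of ten lie between -1.4 kcal/mol and +1.0 kcal/mol; this step lies inside that span. In the median the class hardly moves, by -0.3 kcal/mol: what matters is the allowance; take the barrier at M06-2X/def2-TZVP of a next step computed alike and add the median of its class; the barrier at ωB97M-V/def2-TZVP should lie within 1.3 kcal/mol of that: in the class itself that held for eight of ten or more of the steps. With nothing added this step's barriers at M06-2X/def2-TZVP and at ωB97M-V/def2-TZVP lie 0.9 kcal/mol apart; the sum with the median, 84.7 kcal/mol, is 0.6 kcal/mol off, within the allowance. This step belongs to the 162 steps counted.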